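`O=C[c:2]1[cH:4][cH:7]o[cH:3]1.C[N:6]=[O:1]`

Begin with the ring of atoms in which the bonds change: at the saddle point it has six members, C7, C4, C2, C3, O1 and N6. Where do these atoms come from? You can read them off the reaction as drawn: `O=C[c:2]1[cH:4][cH:7]o[cH:3]1.C[N:6]=[O:1]>>C[N:6]1[C@@H:7]2O[C@@H:3]([C:2](C=O)=[CH:4]2)[O:1]1`.

As drawn, from left to right, this step is a hetero-Diels-Alder reaction of a diene with a heterodienophile.

The diene is `O=C[c:2]1[cH:4][cH:7]o[cH:3]1`, a furan. Which of its atoms react? Four carbons: C3 and C7 are the two bonded to the ring oxygen, and C2 and C4 are the other two. C2 bears a formyl group, while C3, C4 and C7 each bear one hydrogen. The heterodienophile is `C[N:6]=[O:1]`, nitrosomethane: N6 bears the methyl group and is double-bonded to O1, which bears nothing else.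

What must change? Two bonds form, C7-N6 and C3-O1. C7-C4 drops to a single bond, C2-C3 drops to a single bond, N6-O1 drops to a single bond, and C4-C2 rises to a double bond. And what is new in the product, `C[N:6]1[O:1][C@H:3]2O[C@@H:7]1[CH:4]=[C:2]2C=O`? C7 now bears N6 and C3 now bears O1, and the formyl group stands on the new double bond.

Both barriers count from the separated molecules, at B3LYP-D3(BJ)/def2-SVP in the gas phase, with geometries and harmonic frequencies of that level; in this class two molecules meet at the saddle point. Zero-point energy is what a molecule's vibrations keep at absolute zero; a barrier takes in its change from starting point to saddle point. The electronic barrier of this step, 15.3 kcal/mol, becomes 17.5 kcal/mol with zero-point energy: the correction amounts to +2.2 kcal/mol. 630 steps of the class are counted: their median correction is +2.0 kcal/mol, and four of five run from +1.4 kcal/mol to +2.5 kcal/mol; this step's correction lies inside that range. An estimate for a further step of the class: its electronic barrier and 2.0 kcal/mol on top, give or take 0.6 kcal/mol; at least four counted steps in five bear that out. Checked on this step itself: 17.3 kcal/mol from the rule, 17.5 kcal/mol from the calculation, a distance of 0.2 kcal/mol, inside the margin.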